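Notes on a pair, tert-butyl member, then methyl member:

`O=[C:4]=[CH:1]F.CC(C)(C)[CH:7]=[O:3]>>CC(C)(C)[C@@H:7]1[C@H:1](F)[C:4](=O)[O:3]1`

`O=[C:4]=[CH:1]F.C[CH:7]=[O:3]>>C[C@H:7]1[C@@H:1](F)[C:4](=O)[O:3]1`

One class holds both reactions shown: taken from left to right as drawn, either one is a [2+2] cycloaddition of a ketene with a carbonyl compound to a beta-lactone.

Same in both: the left-hand side starts from fluoroketene, with the fluorine on C1 and a double bond between C1 and C4. Its partner is an aldehyde, with a double bond between C7 and O3. Two separate molecules stand on each left-hand side. Each right-hand side is one molecule, a four-membered ring. Going round it, the ring runs C1, C7, O3, C4 and back to C1, and C4 is the ring's carbonyl carbon. Two bonds form, in both members alike: C1-C7 is a new bond, and C4-O3 is a new bond. C1-C4 drops to a single bond, and C7-O3 drops to a single bond. On the right-hand side, C1 and C7 are stereocentres.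

The one changed group is the substituent on C7: tert-butyl in the tert-butyl member, methyl in the methyl member. On the left-hand side it sits directly on the aldehyde carbon C7. On the right-hand side it sits directly on the ring carbon C7, bonded to C1 and O3. So the group stands on an atom whose bonds change.

Two reaction energies within 1.0 kcal/mol of each other are too close to call; otherwise the more negative one is named as the lower; only the level changes; the reaction energies stay electronic and in the gas phase; the same structures, those optimised at B3LYP-D3(BJ)/def2-SVP, are used at both levels; one definition serves both members: right-hand side less left-hand side, taken between the separate, relaxed molecules of the two sides.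

For the reaction energy at B3LYP/def2-SVP the calculation returns -39.5 kcal/mol for the tert-butyl member and -41.2 kcal/mol for the methyl member; the two differ by 1.7 kcal/mol, with the methyl member the lower.

The reaction energies at B3LYP-D3(BJ)/def2-SVP are -44.8 kcal/mol (the tert-butyl member) and -44.8 kcal/mol (the methyl member): to the tenth the two values agree, too close to call.

On paper, the methyl member's reaction forwards and the tert-butyl member's backwards add up to an exchange, whose energy is the methyl member's reaction energy less the tert-butyl member's.

The tert-butyl member's reaction energy shifts by -5.3 kcal/mol between B3LYP/def2-SVP and B3LYP-D3(BJ)/def2-SVP; the methyl member's shifts by -3.6 kcal/mol; the difference reads -1.7 kcal/mol at B3LYP/def2-SVP and 0.0 kcal/mol at B3LYP-D3(BJ)/def2-SVP and so changes by 1.7 kcal/mol.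

For 461 pairs from 357 reactions of the class, a reaction energy shifts by 5.4 kcal/mol in the median, a difference by 0.9 kcal/mol (sizes only); eight in ten differences change by 1.5 kcal/mol at most; for the 396 pairs that can be ranked at B3LYP/def2-SVP, the ranking at B3LYP-D3(BJ)/def2-SVP is the same in 379, reversed in none and too close to call in 17; that count includes this pair.

If the pair is a new one of this class, no correction is applied: the difference at B3LYP/def2-SVP is taken over at B3LYP-D3(BJ)/def2-SVP, and eight times out of ten that misses by 1.5 kcal/mol or less; the ranking is kept in 379 of 396 ranked pairs; for a single reaction energy the median shift is 5.4 kcal/mol, two times the difference's 0.9 kcal/mol or more; the 1.5 kcal/mol reflects how the differences scatter, not how accurate either level is.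

In this pair the difference changes by 1.7 kcal/mol, outside the rule's 1.5 kcal/mol; the methyl member lies lower at B3LYP/def2-SVP, while at B3LYP-D3(BJ)/def2-SVP no lower member can be named.

How often such an estimate holds was counted on some computed cases of the class; for further cases it may hold less often.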